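`C[C:5]([CH:4]=[CH2:2])=[CH2:1].O=C[CH:6]=[CH2:9]`

How much does the barrier of this ring closure care whether C5 carries a methyl or a methylsulfonyl group? Start with the methyl case: `C[C:5]([CH:4]=[CH2:2])=[CH2:1].O=C[CH:6]=[CH2:9]>>C[C:5]1=[CH:4][CH2:2][C@@H:6](C=O)[CH2:9][CH2:1]1`. You have the diene `[CH2:2]=[CH:4][C:5](=[CH2:1])C` and its partner `[CH2:9]=[CH:6]C=O`. The methylsulfonyl member swaps the diene for `[CH2:2]=[CH:4][C:5](=[CH2:1])S(C)(=O)=O` and keeps the partner. What must happen in both? C2-C6 forms, C1-C9 forms, and a six-membered ring closes. Meanwhile C4-C5 rises to a double bond, while C5-C1, C2-C4 and C6-C9 each drop to a single bond.

Where does the change sit? On C5. That atom takes part in neither new bond. It is bonded directly to C1, and C4 stands between it and C2. So two things are open. What happens to the barrier? And what happens at C1-C9 and at C2-C6?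

Take the energy first: energies are given in electronic energy at ωB97M-V/def2-TZVP//B3LYP-D3(BJ)/def2-SVP in the gas phase, unless something else is named, and a barrier is counted from the separated molecules. So what does the swap do? From the methylsulfonyl member to the methyl member the barrier in electronic energy above the separated molecules at ωB97M-V/def2-TZVP//B3LYP-D3(BJ)/def2-SVP in the gas phase goes up by 3.8 kcal/mol, from 14.2 kcal/mol to 18.0 kcal/mol.

Now open up each transition state. For the terms you will meet there, the bond orders are of Wiberg's kind, in the IAO basis and the charges are IAO charges, at B3LYP-D3(BJ)/def2-SVP. Where on the path do you find it? The transition state is early in both members.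

Begin with C1-C9, the bond that forms at the atom beside C5, and hold C2-C6 against it. What do the distances look like with the methyl group? C2-C6 at the transition state of the methyl member, 2.59 Å, is longer than C1-C9, 2.05 Å. And with the methylsulfonyl group on C5? C1-C9 at the transition state of the methylsulfonyl member, 2.07 Å, is shorter than C2-C6, 2.56 Å. Which of the two bonds has come further? At the transition state of the methyl member, C2-C6 is less advanced than C1-C9, and C1-C9 is further along than C2-C6 at the transition state of the methylsulfonyl member.

Now set the members side by side across the reacting atoms: the two members are about the same in the C2-C6 distance, the C1-C9 distance, the charge on C2, the charge on C1 and the charge on C9, all at the transition state. What about C6, the atom of `[CH2:9]=[CH:6]C=O` that bonds to C2? Here the charge on C6 at the transition state of the methyl member, -0.21 e, is more negative than that at the transition state of the methylsulfonyl member, -0.18 e.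

Where does each step end? Each product is a six-membered ring with C4-C5 as its double bond, the group on C5 and the aldehyde carbon on C6. How do the two products compare in energy? The reaction energy in electronic energy between the separate, relaxed molecules of the two sides at ωB97M-V/def2-TZVP//B3LYP-D3(BJ)/def2-SVP in the gas phase for the methylsulfonyl member, -49.6 kcal/mol, is lower than that for the methyl member, -45.3 kcal/mol.

And how does the barrier look at the level used for the geometries? The barrier in electronic energy above the separated molecules at B3LYP-D3(BJ)/def2-SVP in the gas phase for the methyl member, 10.5 kcal/mol, is higher than that for the methylsulfonyl member, 7.1 kcal/mol. Each member's transition state is the exo one; the endo paths are not compared here.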